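`CO[C:7]1=[CH:2][CH2:9]N(C(C)=O)[CH2:3]1`

Let us look at the drawing. The nitrogen between C3 and C9 carries an acetyl group, and C7, the ring atom next to C3, carries a methoxy group and a double bond to C2. C3 holds H3 and C9 holds H9. The step on the board is `CO[C:7]1=[CH:2][CH2:9]N(C(C)=O)[CH2:3]1>>CO[c:7]1[cH:2][cH:9]n(C(C)=O)[cH:3]1.[H][H]`. As drawn, from left to right, this step is a loss of dihydrogen from a five-membered ring (a 1,4-elimination across the ring). Three bonds change by name: C3-H3 breaks, H9-C9 breaks and H9-H3 forms.

What should we make of this from the structures alone? The forecaster reasoned that C3 and C9 sat in very similar surroundings next to the nitrogen. It expected the two carbon-hydrogen cleavages and the formation of H9-H3 to advance in concert, with neither clearly ahead. The forecaster pictured a single smooth stage with no intermediate. The forecaster reasoned that two strong carbon-hydrogen bonds would have to be broken to a large extent before the new bond could pay anything back. The forecaster expected the barrier to be set by that cost and to be softened somewhat by the electron-rich ring. The transition state should lie toward the product side, and the forecaster judged it late.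

Now we can walk the path. For the energies, barriers are counted from the minimum at the reactant end of the path; unless something else is named they are given in electronic energy, in the gas phase, at B3LYP-D3(BJ)/def2-SVP. The bond orders are of Wiberg's kind, in the IAO basis. Concerning the overall shape, the blind forecast that the path would run in one stage holds: the path has a single stage.

Let us put a finger on the three bonds H9-H3, H9-C9 and C3-H3: 7% into the stretch of the path in which the bonds change, the electronic energy at B3LYP-D3(BJ)/def2-SVP in the gas phase stands at 36.4 kcal/mol above the minimum at the reactant end of the path; H9-H3 is 1.56 Å long (bond order 0.06), H9-C9 is 1.24 Å long (0.84), C3-H3 is 1.23 Å long (0.83).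

Where does the transition state lie? The transition state lies at 37% of the stretch of the path in which the bonds change. At the transition state, C3-H3 and H9-C9 are about equally far along.

How high does the climb go? The calculation finds a barrier in electronic energy above the minimum at the reactant end of the path at ωB97M-V/def2-TZVP//B3LYP-D3(BJ)/def2-SVP in the gas phase that comes to 63.4 kcal/mol. Beside it stands a barrier in electronic energy above the minimum at the reactant end of the path at B3LYP-D3(BJ)/def2-SVP in the gas phase that comes to 60.2 kcal/mol. The blind forecast of 41.0 kcal/mol for the barrier in electronic energy above the minimum at the reactant end of the path at B3LYP-D3(BJ)/def2-SVP in the gas phase came out 19.2 kcal/mol too low. As for where the saddle point stands, the blind forecast that the transition state would be late does not hold: judged by how far the bond changes have come at the transition state, 48% on average (under 40% early, over 60% late), the transition state is central; the per cent of the stretch says where it lies on the way, which is another measure.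

Do the bonds change together or one after the other? The blind forecast that the two bonds would change together along the path holds: along the path H9-C9 and H9-H3 change together. Turning to C3-H3, along the path C3-H3 and H9-H3 change together, and along the path C3-H3 and H9-C9 change together.

We come back to H9-H3, H9-C9 and C3-H3 once more: 90% into the stretch of the path in which the bonds change, the electronic energy at B3LYP-D3(BJ)/def2-SVP in the gas phase stands at 36.0 kcal/mol above the minimum at the reactant end of the path; H9-H3 is 0.77 Å long (bond order 0.91), H9-C9 is 2.06 Å long (0.06), C3-H3 is 2.05 Å long (0.06). The point at 90% of that stretch is not the path's end: its energy stands 16.3 kcal/mol above the minimum at the product end of the path. The whole step carries a reaction energy in electronic energy between the minima at the two ends of the path at B3LYP-D3(BJ)/def2-SVP in the gas phase that comes to 19.7 kcal/mol.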